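Two bonds form and one breaks in `C[CH:3](C)[CH:7]=O.[O-:4][NH+:6]=[CH2:1]>>C[CH:3](C)[CH2:1][NH:6][O:4][CH:7]=O`. One molecule is a branched aldehyde, the other a small nitrone with a methylene end and a formally negative oxygen. C3-C1 forms, C7-O4 forms, and C3-C7 breaks, giving a formate ester of a hydroxylamine. To name the two, partner A is `[CH2:1]=[NH+:6][O-:4]`, which bears C1, O4 and N6, and partner B is `C[CH:3](C)[CH:7]=O`, which bears C3 and C7. In the calculation at the reactant end of the path the two partners lie side by side in one complex.

Reactant end of the path, transition state, product end: in that order, the labelled atoms' IAO charges, at B3LYP-D3(BJ)/def2-SVP, in e: N6 0.17, 0.00, -0.22; C1 -0.25, -0.13, -0.14; C3 -0.12, -0.21, -0.09; C7 0.29, 0.30, 0.40; O4 -0.49, -0.31, -0.28.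

N6 is the nitrogen drawn with the formal positive charge, set between the methylene carbon and the oxygen, and on the way to the transition state N6 has become more negative by 0.17 e: the largest such shift among the labelled atoms. O4 is the oxygen drawn with the formal negative charge, attached to that nitrogen, and on the way to the transition state O4 has become more positive by 0.18 e: the largest such shift among the labelled atoms.

Once more in the order reactant end of the path, transition state, product end, the bonds that change have these Wiberg orders (IAO basis, at B3LYP-D3(BJ)/def2-SVP): C3-C1 0.00, 0.31, 0.98; C7-O4 0.02, 0.74, 1.09; C3-C7 0.97, 0.44, 0.00; C1-N6 1.60, 1.45, 1.01; N6-O4 1.31, 1.05, 0.92.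

C7 is the formyl carbon, which the nitrone oxygen attacks, and C3 is the carbon bearing the two methyl groups, which meets the methylene carbon; the reacting atoms form a ring of five atoms at the transition state. Among these bonds, at the transition state C7-O4, which forms, has gone through 67% of its change in bond order, the most among the bonds that form or break, and C3-C1, which forms, through 32%, the least. The aldehyde has to let go of its formyl group while the nitrone keeps its three heavy atoms joined, and to reach its shape at the transition state partner B needs 64.7 kcal/mol of electronic energy and partner A 18.3 kcal/mol at B3LYP-D3(BJ)/def2-SVP in the gas phase: the larger part of the distortion is partner B's. Against that cost the computed structure shows an electronic interaction energy of -32.1 kcal/mol between the two distorted partners at the transition state at B3LYP-D3(BJ)/def2-SVP in the gas phase.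

Added up over the changing bonds that end at one atom, the Wiberg orders at the reactant end of the path, at the transition state and at the product end come to: N6 (C1-N6 and N6-O4): 2.91, 2.50, 1.93, at the transition state neither lowest nor highest by as much as 0.10; O4 (C7-O4 and N6-O4): 1.33, 1.79, 2.01, at the transition state neither lowest nor highest by as much as 0.10.

For the formyl group passing from carbon to oxygen, the calculation gives a barrier of 56.1 kcal/mol in electronic energy above the separated molecules at ωB97M-V/def2-TZVP//B3LYP-D3(BJ)/def2-SVP in the gas phase.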